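Question: in the step `c1ccc([N+:11]#[C-:1])nc1.Cl[c:3]1[n:2][n:7][c:10](Cl)[n:9][n:6]1>>Cl[C@@:3]12[C:1](=[N:11]c3ccccn3)[C@@:10](Cl)([N:7]=[N:2]1)[N:9]=[N:6]2`, which bonds change, how far have they come at the transition state, and how high is the barrier?

C3 and C10 each carry a chlorine and sit opposite each other in the ring: C3 lies between N2 and N6, and C10 between N7 and N9. C1 is the terminal carbon of the isocyanide group, bonded to N11, which carries the pyridyl ring. The step drawn here, read from left to right, is a [4+1] cycloaddition of an isocyanide to a 1,2,4,5-tetrazine. Partner A is `[C-:1]#[N+:11]c1ccccn1`, which bears C1 and N11, and partner B is `Cl[c:3]1[n:2][n:7][c:10](Cl)[n:9][n:6]1`, which bears N2, C3, N6, N7, N9 and C10.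

Two bonds form, C1-C3 and C1-C10, so C1 ends up joined to both ring carbons. N6-N9 and N7-N2 rise to double bonds, while C3-N6, C3-N2, N9-C10 and C10-N7 drop to single bonds. C1-N11 is drawn as a double bond in the product.

The forecaster reasoned that any difference between the two new bonds would have to come from the geometry of approach. The forecaster expected a divalent carbon delivering its lone pair to bend toward one ring carbon first. It expected C1-C3 to be the leading bond at the transition state, with C1-C10 trailing at a clearly greater length. The forecaster thought the electron-poor ring and the nucleophilic carbon should lower the cost of the attack. It expected dearomatizing the ring, pyramidalizing both chlorine-bearing carbons and building the bicyclic cage to be paid for in the same step. The forecaster judged that the barrier from the encounter complex would come from balancing these two sides.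

Now the transition state. By bond order is meant the Wiberg bond order in the IAO basis, by charge the IAO charge, at B3LYP-D3(BJ)/def2-SVP. The optimised saddle point has a single imaginary frequency of 310i cm-1 and lengths of 2.04 Å for C1-C3 and 2.04 Å for C1-C10 at the transition state. As for C1-C3, the forecast of 2.05 Å for C1-C3 came out 0.01 Å too long, which counts as a hit. The forecast of 2.45 Å for C1-C10 came out 0.41 Å too long. Regarding the sequence of the two bonds, the blind forecast that C1-C3 would be further along than C1-C10 at the transition state does not hold: at the transition state, C1-C10 and C1-C3 are about equally far along. The bond orders at this point are C1-C3 with a bond order of 0.37 at the transition state and C1-C10 with a bond order of 0.37. In the ring, the calculation has N6-N9 with a bond order of 1.59 and N7-N2 with a bond order of 1.60. The two forming bonds have made 43% of their change in bond order on average. The structure has a synchronicity of 0.99 at the transition state, and this is a central transition state.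

Which partner gives up electrons on the way to this point? Partner A has given up 0.23 e of charge at the transition state. Among the frontier orbitals, the gap from the HOMO of partner A to the LUMO of partner B at B3LYP-D3(BJ)/def2-SVP, 3.9 eV, is smaller than the gap from the HOMO of partner B to the LUMO of partner A at B3LYP-D3(BJ)/def2-SVP, 5.5 eV.

For the energies, unless something else is named, barriers are counted from the complex of the two partners and given in enthalpy, in the gas phase, at ωB97M-V/def2-TZVP//B3LYP-D3(BJ)/def2-SVP. What does it cost to bend each partner into shape? The electronic distortion energy of partner A at B3LYP-D3(BJ)/def2-SVP in the gas phase, 0.1 kcal/mol, is smaller than that of partner B, 30.6 kcal/mol. Against this stands an electronic interaction energy of -20.0 kcal/mol between the two distorted partners at the transition state at B3LYP-D3(BJ)/def2-SVP in the gas phase.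

How high is the step, then? The calculation gives an 18.9 kcal/mol barrier at ωB97M-V/def2-TZVP//B3LYP-D3(BJ)/def2-SVP in the gas phase, in enthalpy, above the complex of the two partners. The blind forecast of 16.0 kcal/mol for the barrier in enthalpy above the complex of the two partners at ωB97M-V/def2-TZVP//B3LYP-D3(BJ)/def2-SVP in the gas phase came out 2.9 kcal/mol too low. The step ends with a -3.0 kcal/mol reaction energy at ωB97M-V/def2-TZVP//B3LYP-D3(BJ)/def2-SVP in the gas phase, in enthalpy, between the minima at the two ends of the path.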